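Which bonds have to be made and broken, named by their atom labels, in `NC(N)[N:4]=[C:8]=O.C[CH3:7]>>C[CH2:7][C:8](=O)[NH:4]C(N)N`, and how high is the barrier of this step?

This step is classed by the bonds that change in it: a carbon-carbon bond forms, a hydrogen-nitrogen bond forms, a carbon-hydrogen bond breaks and a carbon-nitrogen double bond becomes a single bond; the other members are steps that start from two molecules, taken from a public data set and computed anew, that share this pattern. For the class it counts which bonds change and which of them share an atom, nothing else in the molecules; no member has more than 10 non-hydrogen atoms.

C7-C8 and N4-H7 are the new bonds, C7-H7 breaks, and N4-C8 drops to a single bond. One of the two molecules is an isocyanate. Its chain ends in C8, a carbon atom with two neighbours, N4 and an oxygen atom, each joined to it by a double bond. N4 carries no hydrogen and has one further neighbour, a carbon atom that bears two amino groups and one hydrogen. The other molecule is ethane, two methyl carbons joined by a single bond. C7 is one of these carbons, and H7 is one of the three hydrogens on it. Both molecules are neutral and are drawn with no formal charges. At the saddle point the reacting atoms C7, C8, N4 and H7 form a ring of four atoms. The product is an amide with an ethyl group on its carbonyl carbon C8, attached through C7, and N4 now bears the former H7.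

The two barriers told here count from the separated molecules; in this class two molecules meet at the saddle point; all at B3LYP-D3(BJ)/def2-SVP in the gas phase, the geometries and harmonic frequencies too. Vibrations keep half a quantum each even at absolute zero: the zero-point energy; its change on the way to the saddle point goes into the barrier. -2.4 kcal/mol: that is the correction of this step, whose barrier is 66.9 kcal/mol in electronic energy and 64.5 kcal/mol with zero-point energy. 75 steps counted for the class: a median correction of -1.8 kcal/mol, four in five between -2.5 kcal/mol and -0.5 kcal/mol; this step's correction lies inside that range. With only the electronic barrier of a further step in hand: take off 1.8 kcal/mol, keep 1.3 kcal/mol as margin; at least four of five counted steps lay inside. What the median correction gives here, 65.1 kcal/mol, misses the computed 64.5 kcal/mol by 0.6 kcal/mol: inside the margin.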